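The bonds to be made and broken are read off `[BH3-:9][O+:4]=[CH2:2]>>[BH2:9][O:4][CH3:2]`: H9-C2 forms and B9-H9 breaks.

As drawn, from left to right, this step is a hydride shift from boron to carbon in the Lewis adduct of a borane and a carbonyl compound.

What is the reactant? It is a single molecule, an open chain of three heavy atoms, B9, O4 and C2, with O4 bonded to the other two. B9 carries three hydrogens, H9 among them, and a formal negative charge. O4 carries a formal positive charge, with a single bond to B9 and a double bond to C2. C2 is a methylene end with two hydrogens. The molecule holds boron, oxygen, carbon and hydrogen alone, and neither B9 nor C2 bears any substituent beyond hydrogen.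

Where do the two atoms of the new bond stand? B9 and C2 share no bond in the reactant, and O4 lies between them. H9 starts on B9 and ends on C2, so it passes from one neighbour of O4 to the other.

Which other bonds are involved? C2-O4 is drawn as a double bond in the reactant, and it drops to a single bond in the same step. B9-O4 is drawn as a single bond on both sides of the arrow. The three heavy atoms stay linked in the same sequence.

What is the product? It is neutral as drawn, with no formal charge on any atom. New in it is the H9-C2 bond: C2 now bears three hydrogens, B9 bears two, and O4 has two single bonds.

Counted from the reactant at its lowest located minimum: electronic energies, gas phase, geometries from B3LYP-D3(BJ)/def2-SVP throughout. 16.0 kcal/mol at B3LYP-D3(BJ)/def2-SVP, 14.7 kcal/mol at B3LYP-D3(BJ)/def2-TZVP: this step's barrier moves by -1.3 kcal/mol between the two. In its class, 120 steps computed alike, the same change comes to -0.8 kcal/mol in the median and to between -1.4 kcal/mol and -0.3 kcal/mol in eight of ten: this step lies inside that span. Add the class's median to a barrier at B3LYP-D3(BJ)/def2-SVP: in eight of ten or more of these steps the sum lay within 0.6 kcal/mol of the barrier at B3LYP-D3(BJ)/def2-TZVP; on a next step of the class allow for as much. For this step the sum is 15.2 kcal/mol and the barrier at B3LYP-D3(BJ)/def2-TZVP 14.7 kcal/mol: 0.5 kcal/mol apart, within the allowance; without the median added the miss is 1.3 kcal/mol; this step is itself among the 120 steps counted.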